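I start with what is drawn. The dipole is `[O-:5][N+:6]#[C:3]c1cccc(Cl)c1`: C3 carries a ring of six carbons with a chlorine meta to it, N6 has the formal plus, O5 the formal minus. The alkene is `[CH2:2]=[C:8](C)F`: C8 carries a methyl group and a fluorine, C2 is a plain methylene end. The product is `C[C@:8]1(F)[CH2:2][O:5][N:6]=[C:3]1c1cccc(Cl)c1`. I commit to the bonds. C3-C8 forms. O5-C2 forms. C3-N6 drops to a double bond, C8-C2 drops to a single bond. The reacting atoms close a ring of five atoms.

Now the expectation, before any number. The forecaster reasoned that the fluorine pulls density out of the alkene, so the pairing with the dipole should be somewhat poorer than for a plain methyl alkene. It reasoned that the two groups on C8 would get in the way of the new carbon-carbon bond. The meta chlorine was thought to change the dipole only slightly. The forecaster expected a barrier in the middle of the usual range for this kind of ring closure. For the reaction energy, the forecaster argued that two pi bonds are traded for two sigma bonds, so the step should release a great deal of energy. It thought that the fluorine on the new quaternary carbon would help a bit further.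

I need a convention now: unless something else is named, an energy here is an electronic energy at ωB97M-V/def2-TZVP on geometries from B3LYP-D3(BJ)/def2-SVP in the gas phase, and a barrier is counted from the separated molecules. For the saddle point the calculation finds a barrier of 18.8 kcal/mol in electronic energy above the separated molecules at ωB97M-V/def2-TZVP//B3LYP-D3(BJ)/def2-SVP in the gas phase. On that height, the blind forecast of 12.0 kcal/mol for the barrier in electronic energy above the separated molecules at ωB97M-V/def2-TZVP//B3LYP-D3(BJ)/def2-SVP in the gas phase was 6.8 kcal/mol too low. The product side comes out with a reaction energy of -46.7 kcal/mol in electronic energy between the separate, relaxed molecules of the two sides at ωB97M-V/def2-TZVP//B3LYP-D3(BJ)/def2-SVP in the gas phase. The blind forecast of -45.0 kcal/mol for the reaction energy in electronic energy between the separate, relaxed molecules of the two sides at ωB97M-V/def2-TZVP//B3LYP-D3(BJ)/def2-SVP in the gas phase was 1.7 kcal/mol too high, which counts as a hit.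

Next question: which kind of energy do I quote? I go up the ladder. Zero-point energy comes next: going from electronic energy to electronic energy with zero-point energy at B3LYP-D3(BJ)/def2-SVP in the gas phase moves the barrier, counted from the separated molecules, by 0.8 kcal/mol, which counts as about the same. Then enthalpy: going from electronic energy to enthalpy at B3LYP-D3(BJ)/def2-SVP in the gas phase moves the barrier, counted from the separated molecules, by 0.3 kcal/mol, which counts as about the same. Then free energy, where going from electronic energy to free energy (harmonic, 1 atm) at B3LYP-D3(BJ)/def2-SVP in the gas phase raises the barrier, counted from the separated molecules, by 14.0 kcal/mol. With the low modes handled differently, going from electronic energy to free energy (low modes after Grimme, 1 atm) at B3LYP-D3(BJ)/def2-SVP in the gas phase raises the barrier, counted from the separated molecules, by 14.4 kcal/mol. The standard state of a free energy for dissolved species is a concentration of one mole per litre for every species, in place of a pressure of one atmosphere. On that standard state I get a barrier of 30.9 kcal/mol in free energy (harmonic, 1 M) above the separated molecules at ωB97M-V/def2-TZVP//B3LYP-D3(BJ)/def2-SVP in the gas phase.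

Last question: from where do I count? There is a second starting point to try. Taking it, I arrive at a barrier of 24.3 kcal/mol in electronic energy above the complex of the two partners at ωB97M-V/def2-TZVP//B3LYP-D3(BJ)/def2-SVP in the gas phase. On the geometry level itself, counted from the complex of the two partners the barrier in electronic energy at B3LYP-D3(BJ)/def2-SVP in the gas phase is 7.9 kcal/mol higher than counted from the separated molecules. One caution: in a basis of this size each partner borrows the other's basis functions once the two are close, which lowers the complex and the transition state by a few kcal/mol against the separated molecules (basis-set superposition).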